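`Br[C:5]([CH:7]=[CH2:8])=[CH2:4].CN(C)C(=O)[CH:3]=[CH2:2]`

Six carbon atoms make up the ring in which everything happens: C2 and C3 of the acrylamide `[CH2:2]=[CH:3]C(=O)N(C)C`, and C4, C5, C7 and C8 of the bromodiene `[CH2:8]=[CH:7][C:5](=[CH2:4])Br`. Two new bonds close that ring, C8-C2 forms and C4-C3 forms. Inside the diene, C7-C5 rises to a double bond, while C8-C7 drops to a single bond and C5-C4 drops to a single bond. In the amide partner, C2-C3 drops to a single bond. The product is the cyclohexene `CN(C)C(=O)[C@@H:3]1[CH2:2][CH2:8][CH:7]=[C:5](Br)[CH2:4]1`, with bromine on C5 and the dimethylamide group on C3. The saddle point that was located is the endo one, with the diene s-cis.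

How high is the barrier of this step? And which number is meant when somebody quotes it? A convention comes before any number: unless something else is named, an energy here is an electronic energy at ωB97M-V/def2-TZVP on geometries from B3LYP-D3(BJ)/def2-SVP in the gas phase, and a barrier is counted from the separated molecules. On that footing the saddle point stands for a 16.1 kcal/mol barrier in electronic energy above the separated molecules at ωB97M-V/def2-TZVP//B3LYP-D3(BJ)/def2-SVP in the gas phase.

Now to the other kinds of energy, each in its turn. With the vibrations in their ground state counted in, the calculation finds an 18.0 kcal/mol barrier in electronic energy with zero-point energy above the separated molecules at ωB97M-V/def2-TZVP//B3LYP-D3(BJ)/def2-SVP in the gas phase. The enthalpy of activation is the heat content of the saddle point minus that of the starting molecules, thermal energy at the chosen temperature included. For this cycloaddition it comes out as a 17.1 kcal/mol barrier in enthalpy above the separated molecules at ωB97M-V/def2-TZVP//B3LYP-D3(BJ)/def2-SVP in the gas phase. What does the step to free energy do? Here, going from electronic energy to free energy (harmonic, 1 atm) at B3LYP-D3(BJ)/def2-SVP in the gas phase raises the barrier, counted from the separated molecules, by 16.0 kcal/mol. The resulting figure is a 32.1 kcal/mol barrier in free energy (harmonic, 1 atm) above the separated molecules at ωB97M-V/def2-TZVP//B3LYP-D3(BJ)/def2-SVP in the gas phase. Treating the soft vibrations in another way leads to a 32.5 kcal/mol barrier in free energy (low modes after Grimme, 1 atm) above the separated molecules at ωB97M-V/def2-TZVP//B3LYP-D3(BJ)/def2-SVP in the gas phase. Changing the standard state on top of that leaves a 30.6 kcal/mol barrier in free energy (low modes after Grimme, 1 M) above the separated molecules at ωB97M-V/def2-TZVP//B3LYP-D3(BJ)/def2-SVP in the gas phase.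

What remains is the choice of method on the same structures. Side by side, keeping the structures of the saddle point and of the minima on both sides as B3LYP-D3(BJ)/def2-SVP gave them, the barrier in electronic energy above the separated molecules in the gas phase is 9.1 kcal/mol at B3LYP-D3(BJ)/def2-SVP, 20.9 kcal/mol at B3LYP/6-31G(d), 15.4 kcal/mol at M06-2X/def2-TZVP, 7.7 kcal/mol at PBE0-D3(BJ)/def2-SVP and 16.1 kcal/mol at ωB97M-V/def2-TZVP. Against the method that supplied the geometries, in electronic energy in the gas phase, the change from B3LYP-D3(BJ)/def2-SVP to B3LYP/6-31G(d)//B3LYP-D3(BJ)/def2-SVP raises the barrier, counted from the separated molecules, by 11.8 kcal/mol. Likewise, in electronic energy in the gas phase, the change from B3LYP-D3(BJ)/def2-SVP to M06-2X/def2-TZVP//B3LYP-D3(BJ)/def2-SVP raises the barrier, counted from the separated molecules, by 6.3 kcal/mol. For the last method, in electronic energy in the gas phase, the change from B3LYP-D3(BJ)/def2-SVP to PBE0-D3(BJ)/def2-SVP//B3LYP-D3(BJ)/def2-SVP lowers the barrier, counted from the separated molecules, by 1.4 kcal/mol.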